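The forecaster had the drawn structures, the list of bonds that change, the level, the medium and the question. It had no number of the calculation.

The reaction as drawn: `C(F)(F)(CO[C@](C1C(=O)[C@@H](C)OC=1Nc1ccccc1)([O-:9])[NH2+:2]CCC)F.c1[nH:7][c:10](ccc1)=[O:1]>>c1(NC2=C(C([C@H](O2)C)=O)[C@@]([NH:2]CCC)(OCC(F)(F)F)[OH:9])ccccc1.c1c[c:10]([OH:1])[n:7]cc1`

The change drawn is a proton relay through 2-pyridone that turns a zwitterionic tetrahedral adduct into the neutral one.

Reading the left side: the substrate has N2 carrying H2 and a positive formal charge, and O9 carrying a negative formal charge. Both atoms sit on one carbon, which also bears the trifluoroethoxy group. In the pyridone, N7 carries H7, and C10 is bonded to N7 and double-bonded to O1. On the right, O9 carries the former H7, O1 carries the former H2, and neither N2 nor O9 has a formal charge. So two bonds form, O9-H7 and H2-O1, and two break, N2-H2 and N7-H7. O1-C10 falls to a single bond.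

The forecaster thought the cyclic arrangement of the partners would need little reorganisation. It expected the barrier to be the cost of tightening that ring and moving the first proton. The forecaster thought that moving H2 alone to the weakly basic carbonyl oxygen would be poor. It argued that moving H7 to the oxyanion would make O1 a much better acceptor. The forecaster reasoned that the motion of H7 between N7 and O9 would govern the energy profile. The forecaster judged the basicities of the pyridone anion and the oxyanion to be fairly similar, so H7 should sit near the midpoint between N7 and O9. It expected H7 to sit slightly past that midpoint towards O9 because oxygen would hold the proton tightly.

Now the calculation. The structures and energies were obtained with the neural network potential OrbMol v2. For everything below, the measure is gas-phase electronic energy, from the minimum on the reactant side; in that minimum the molecules form a single complex.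

How high is the step? The computation shows a barrier of 5.8 kcal/mol. The blind forecast of 3.0 kcal/mol for the barrier came out 2.8 kcal/mol too low. The energy balance of the step comes out as a -0.2 kcal/mol reaction energy from the first minimum to the last, where the products lie together as one complex. The start is one located arrangement of the partners, in one conformer, which need not be the lowest.

Next, the picture at the transition state, bond by bond. The bond orders are Wiberg's, taken from GFN2-xTB. Around H2, the optimised structure has a bond order of 0.51 for N2-H2 at the saddle and a bond order of 0.37 for H2-O1. Around H7, the same structure has a bond order of 0.41 for N7-H7 and a bond order of 0.46 for O9-H7. The carbon-oxygen bond of the pyridone stands at a bond order of 1.34 for O1-C10.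

Lengths now, H2 again. The N2 side has N2-H2 measuring 1.05 Å at the path's reactant end and N2-H2 measuring 1.22 Å at the saddle. The O1 side has an H2-O1 length of 1.00 Å in the path's last minimum and H2-O1 measuring 1.28 Å at the saddle.

Then H7. The N7 side has N7-H7 of length 1.05 Å at the reactant end and N7-H7 measuring 1.30 Å in the transition structure. The forecast of 1.30 Å for N7-H7 was right to the printed digit. N7-H7 in the transition state, 1.30 Å, is longer than N2-H2, 1.22 Å. The O9 side has O9-H7 measuring 1.00 Å at the product end of the path and O9-H7 measuring 1.19 Å at the saddle point. The guess of 1.18 Å for O9-H7 was 0.01 Å too short. The potential was built to copy ωB97M-V with def2-TZVPD. The energy of the saddle point was lowered by three tenths of a kcal/mol, a shift fitted to DFT on similar steps. Zero-point energy is left out of the electronic energies, and a hydrogen moves in this step. A hydrogen bond that is not drawn joins a hydrogen on nitrogen of the substrate to O9 at all three points.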